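`Clc1cc[c:6]([N:3]=[N+:9]=[N-:4])[n:8]n1`

Reading the drawing before anything else: an azide chain sits on C6 of a six-membered ring with two adjacent ring nitrogens, and N8, one of those nitrogens, is the direct neighbour of C6: `Clc1cc[c:6]([N:3]=[N+:9]=[N-:4])[n:8]n1>>Clc1cc[c:6]2[n:3][n:9][n:4][n:8]2n1`.

The step drawn here, read from left to right, is an azide-tetrazole ring closure.

The chain runs N3, N9, N4. N3 is bonded to C6, N9 in the middle carries the formal positive charge, and N4 at the end carries the formal negative charge and is bonded to N9 alone. N8 bears neither hydrogen nor substituent; its other ring neighbour is the second ring nitrogen, which is bonded to the carbon bearing chlorine. The one bond that forms is N8-N4, joining the end of the chain to the ring nitrogen. C6-N3 gains double-bond character. The formal charges of N9 and N4 are gone in the drawn product. That product has two rings: a new five-membered ring of C6, N3, N9, N4 and N8, which shares C6-N8 with the six-membered ring. N8 stands at the ring fusion, bonded to C6, N4 and the second ring nitrogen.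

No structure was relaxed in a solvent model: each such model acts on the gas-phase geometries as they are; each barrier stands above the reactant at its lowest located minimum; one level serves throughout, B3LYP-D3(BJ)/def2-SVP, and the energies are electronic. From the gas phase to a conductor-like polarizable continuum model of toluene this step's barrier goes from 19.0 kcal/mol to 19.1 kcal/mol; that makes a shift of +0.1 kcal/mol. Taking the 414 counted steps of the class together, a median shift of -0.6 kcal/mol is found, and a span of -0.9 kcal/mol to -0.2 kcal/mol for eight of ten; this step belongs to those counted and lies above that span. Should a further step of the class come up, to get the barrier in the conductor-like model of toluene, take 0.6 kcal/mol off the one in the gas phase; the margin that goes with the estimate is 0.4 kcal/mol, the span's greatest distance from the median; the margin is on the shift alone, not on how true the continuum model is; at 0.4 kcal/mol the margin is over half of the median's 0.6 kcal/mol: the rule says which way the barrier shifts rather than how far. Worked through for this step, 19.0 kcal/mol less 0.6 kcal/mol equals 18.4 kcal/mol, beside 19.1 kcal/mol computed in the conductor-like model of toluene; the two lie 0.7 kcal/mol apart, outside the margin; the barrier in the gas phase, left as it is, lies 0.1 kcal/mol from the value computed in the conductor-like model of toluene: nearer than the rule's estimate.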